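The bonds to make and break can be read straight off the drawing `CN(C)C(=O)[C:2]1([N+:7](=[O:3])[O-:9])CCC[CH2:1]1>>CN(C)C(=O)[C:2]1=[CH:1]CCC1.[N:7](=[O:3])[OH:9]`: H1-O9 forms, while H1-C1 and C2-N7 break. One bond forms and two break. C2 carries both the nitro group and the dimethylamide group, and C1 is its neighbour in the five-membered ring. O9, an oxygen of that nitro group, takes H1 from C1. N7 leaves C2 with both of its oxygens, as `O=NO`. C1-C2 rises to a double bond, and the ring stays five-membered in `CN(C)C(=O)[C:2]1=[CH:1]CCC1`, with the dimethylamide group still on C2.

As drawn, from left to right, this step is a five-centre loss of nitrous acid from a nitroalkane.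

The saddle point and the minima on both sides were optimised at B3LYP-D3(BJ)/def2-SVP, and every other level here is a single point on those geometries. The saddle point is s-cis: the oxygen of the non-reacting carbonyl group on C2 is on the same side of its bond to C2 as the forming double bond C1-C2. How high is the barrier to this step, and how far does that number differ from level to level?

For the energies, what follows is electronic energy at B3LYP-D3(BJ)/def2-SVP in the gas phase, with each barrier counted from the reactant at its lowest located minimum, wherever nothing else is named. The calculation starts us off with a barrier of 41.7 kcal/mol at B3LYP-D3(BJ)/def2-SVP in the gas phase, in electronic energy, above the reactant at its lowest located minimum. The first single-point level assigns this saddle point a barrier of 45.8 kcal/mol at ωB97M-V/def2-TZVP//B3LYP-D3(BJ)/def2-SVP in the gas phase, in electronic energy, above the reactant at its lowest located minimum. The second single-point level assigns it a barrier of 45.0 kcal/mol at ωB97X-D/def2-TZVP//B3LYP-D3(BJ)/def2-SVP in the gas phase, in electronic energy, above the reactant at its lowest located minimum.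

Now the two ends of the step, with the alkene and the nitrous acid counted as separate molecules. The geometry's own level gives a 23.9 kcal/mol reaction energy at B3LYP-D3(BJ)/def2-SVP in the gas phase, in electronic energy, between the separate, relaxed molecules of the two sides. The first single-point level gives an 18.4 kcal/mol reaction energy at ωB97M-V/def2-TZVP//B3LYP-D3(BJ)/def2-SVP in the gas phase, in electronic energy, between the separate, relaxed molecules of the two sides. The second gives an 18.9 kcal/mol reaction energy at ωB97X-D/def2-TZVP//B3LYP-D3(BJ)/def2-SVP in the gas phase, in electronic energy, between the separate, relaxed molecules of the two sides.

How far does each single-point barrier stand from the one at the geometry's own level? Taking the same two levels in the same sequence, from B3LYP-D3(BJ)/def2-SVP to ωB97M-V/def2-TZVP//B3LYP-D3(BJ)/def2-SVP the barrier, counted from the reactant at its lowest located minimum, rises by 4.1 kcal/mol; both barriers are in electronic energy in the gas phase. For the remaining level, from B3LYP-D3(BJ)/def2-SVP to ωB97X-D/def2-TZVP//B3LYP-D3(BJ)/def2-SVP the barrier, counted from the reactant at its lowest located minimum, rises by 3.3 kcal/mol; both barriers are in electronic energy in the gas phase.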